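What does this ring do when it gives off carbon dioxide, and how high is the barrier of that step?

Start from the drawing of the whole step: `C[Si](C)(C)[C:5]1=[CH:3][CH2:2][C:8](=O)[O:6][CH2:4]1>>C[Si](C)(C)[C:5]([CH:3]=[CH2:2])=[CH2:4].O=[C:8]=[O:6]`. A trimethylsilyl group stands on C5, and that carbon carries no hydrogen. C5 is joined by a double bond to C3, which bears one hydrogen. Next to C3 stands C2, a methylene carbon, and C2 is attached to C8, the carbon of the ester group. C8 holds a carbonyl oxygen outside the ring and a single bond to O6 inside it. O6 is bonded to C4, another methylene carbon, and C4 is bonded to C5.

As drawn, from left to right, this step is a retro-hetero-Diels-Alder loss of carbon dioxide from a 3,6-dihydro-2-pyranone to a diene.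

The ring as drawn has six atoms: C5, C3, C2, C8, O6 and C4. Apart from the carbonyl oxygen, the silyl group is its one substituent. Two bonds of this ring break, C2-C8 and C4-O6, and no bond forms between atoms that were apart. The other four changes are changes of bond order. C2-C3 rises to a double bond, C5-C4 rises to a double bond, and O6-C8 rises to a double bond, while C3-C5 drops to a single bond.

Two molecules now stand where the ring stood. C8 bears two double-bonded oxygens and nothing else. The four carbons of the open chain form the diene, with methylene ends at C2 and C4, and the silyl group stays on C5. Every hydrogen stays on its carbon.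

Barriers from the reactant at its lowest located minimum, in electronic energy, in the gas phase, on geometries optimised at B3LYP-D3(BJ)/def2-SVP.

The barrier of this step: 40.3 kcal/mol at B3LYP-D3(BJ)/def2-SVP; 45.8 kcal/mol at ωB97M-V/def2-TZVP; the move, +5.5 kcal/mol.

Eight of ten of the 476 steps of its class computed alike show a move between +4.9 kcal/mol and +7.3 kcal/mol, with a median of +5.8 kcal/mol: this step lies inside that span.

For a next step of this class computed alike: add the class's median to the barrier at B3LYP-D3(BJ)/def2-SVP and allow for 1.5 kcal/mol: so near the sum came to the barrier at ωB97M-V/def2-TZVP in eight of ten or more of these steps.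

For this step the sum is 46.1 kcal/mol and the barrier at ωB97M-V/def2-TZVP 45.8 kcal/mol: 0.3 kcal/mol apart, within the allowance.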